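Start with the drawing and assume nothing beyond it: `COC(OC)[C:2](C)=[CH2:6].C[C:5](=[O:1])[O:9][OH:10]>>COC(OC)[C@:2]1(C)[CH2:6][O:10]1.C[C:5]([OH:1])=[O:9]`. C2 carries a methyl group and a dimethoxymethyl group, C6 is a bare methylene end, and a double bond joins the two. In the other molecule, O10 stands at the end of the chain and holds H10, O9 links it to C5, and O1 is the carbonyl oxygen on C5.

The step drawn here, read from left to right, is an epoxidation of an alkene by a peracid (the Prilezhaev reaction).

Which bonds must change? C2-O10 and C6-O10 form, O10-O9 and O10-H10 break, and H10-O1 forms.

What should that cost? The forecaster reasoned that the methyl group on C2 would speed the oxygen transfer. It reasoned that the two oxygens of the dimethoxymethyl group would pull the other way a little. The forecaster expected a barrier typical of a disubstituted terminal alkene, a bit lower than for an unsubstituted one. And the energy released? The forecaster reasoned that trading the weak oxygen-oxygen bond and a carbon-carbon pi bond for two strong carbon-oxygen sigma bonds should pay heavily. It expected the new three-membered ring to take some of that back.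

Before any number, what exactly is being counted? The setting, unless another is named: electronic energy, ωB97M-V/def2-TZVP//B3LYP-D3(BJ)/def2-SVP, the gas phase, with a barrier measured from the separated molecules. The calculation finds a 21.3 kcal/mol barrier at ωB97M-V/def2-TZVP//B3LYP-D3(BJ)/def2-SVP in the gas phase, in electronic energy, above the separated molecules for the saddle point. The blind forecast of 16.0 kcal/mol for the barrier in electronic energy above the separated molecules at ωB97M-V/def2-TZVP//B3LYP-D3(BJ)/def2-SVP in the gas phase proved 5.3 kcal/mol too low.

Is that figure tied to the kind of energy? With the zero-point term included, the count comes to a 21.1 kcal/mol barrier at ωB97M-V/def2-TZVP//B3LYP-D3(BJ)/def2-SVP in the gas phase, in electronic energy with zero-point energy, above the separated molecules. Enthalpy brings a 21.1 kcal/mol barrier at ωB97M-V/def2-TZVP//B3LYP-D3(BJ)/def2-SVP in the gas phase, in enthalpy, above the separated molecules. Harmonic free energy comes next, with a 32.9 kcal/mol barrier at ωB97M-V/def2-TZVP//B3LYP-D3(BJ)/def2-SVP in the gas phase, in free energy (harmonic, 1 atm), above the separated molecules.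

Soft vibrations need a closer look. Grimme's treatment of low modes places each vibration's entropy between that of a harmonic oscillator and that of a free rotor, closer to the rotor the softer the vibration, and it leaves zero-point energy and enthalpy harmonic. That treatment yields a 34.0 kcal/mol barrier at ωB97M-V/def2-TZVP//B3LYP-D3(BJ)/def2-SVP in the gas phase, in free energy (low modes after Grimme, 1 atm), above the separated molecules. What of the standard state? The same two treatments at the other standard state yield a 31.0 kcal/mol barrier at ωB97M-V/def2-TZVP//B3LYP-D3(BJ)/def2-SVP in the gas phase, in free energy (harmonic, 1 M), above the separated molecules and a 32.1 kcal/mol barrier at ωB97M-V/def2-TZVP//B3LYP-D3(BJ)/def2-SVP in the gas phase, in free energy (low modes after Grimme, 1 M), above the separated molecules.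

Is the separated pair the right zero at all? The two partners also form a complex, and from it the calculation counts a 26.4 kcal/mol barrier at ωB97M-V/def2-TZVP//B3LYP-D3(BJ)/def2-SVP in the gas phase, in electronic energy, above the complex of the two partners. In free energy with Grimme's low modes, the same zero gives a 26.7 kcal/mol barrier at ωB97M-V/def2-TZVP//B3LYP-D3(BJ)/def2-SVP in the gas phase, in free energy (low modes after Grimme, 1 M), above the complex of the two partners. And how far apart do the two zeros lie? Counted from the complex of the two partners the barrier in electronic energy at B3LYP-D3(BJ)/def2-SVP in the gas phase is 7.8 kcal/mol higher than counted from the separated molecules. One caution: in a basis of this size each partner borrows the other's basis functions once the two are close, which lowers the complex and the transition state by a few kcal/mol against the separated molecules (basis-set superposition).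

Where does the step lead? The path ends on a reaction energy of -57.0 kcal/mol at ωB97M-V/def2-TZVP//B3LYP-D3(BJ)/def2-SVP in the gas phase, in electronic energy, between the minima at the two ends of the path. The geometry level reports a reaction energy of -57.3 kcal/mol at B3LYP-D3(BJ)/def2-SVP in the gas phase, in electronic energy, between the minima at the two ends of the path. The separate molecules show a reaction energy of -50.5 kcal/mol at ωB97M-V/def2-TZVP//B3LYP-D3(BJ)/def2-SVP in the gas phase, in electronic energy, between the separate, relaxed molecules of the two sides. The blind forecast of -52.0 kcal/mol for the reaction energy in electronic energy between the separate, relaxed molecules of the two sides at ωB97M-V/def2-TZVP//B3LYP-D3(BJ)/def2-SVP in the gas phase proved 1.5 kcal/mol too low, which counts as a hit.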